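I begin with the groups on the metal. Here is the step: `[CoH:4]<-1(<-[P:2](C)(c2ccccc2)C)(<-[CH:3](CCN/C(NCCCCN)=N\[H])=[CH2:5]1)(<-[C-]#[O+])<-[C-:6]#[O+]>>[Co:4]([CH2:5][CH2:3]CCN/C(=N\[H])NCCCCN)(<-[P:2](C)(C)c1ccccc1)(<-[C-:6]#[O+])<-[C-]#[O+]`. In the starting complex Co4 holds dimethylphenylphosphine and two carbon monoxide ligands. I also find H4 on Co4, and the alkene C3-C5 held side-on. An arrow in the drawing marks a ligand atom that lends electrons to the metal, and arrows from neighbouring carbons stand together for one side-on hold. I see a chain on C3 that ends in a guanidine group with an aminobutyl arm. What happens here is a hydride shift from cobalt to the inner carbon of a bound alkene. I note that C5 carries only hydrogens. Behind structures and energies stands OrbMol v2, which is a neural network potential; OrbMol v2 imitates ωB97M-V/def2-TZVPD, and a small network taught at this level on like steps corrected geometries and energies alike. At the start the alkene is already lined up with the bond from Co4 to H4. At the start P2 stands opposite H4 on Co4, and at the end it still stands opposite H4.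

The forecaster saw the drawing, the kind of step, the method and a note on the starting form, but no number. It judged that the starting geometry asked for little reorganisation. The forecaster reasoned that the phosphine, a strong donor, weakened and polarised Co4-H4 and made H4 more mobile. It also reasoned that the carbonyls drew back-donation from the metal and kept the hold on the alkene only moderately strong, and it took a low barrier as likely. It expected some crowding at C3, where H4 arrives while the metal takes C5, and it treated the guanidine tail as mainly a spectator. The forecaster judged the energy balance nearly even, with a metal-hydrogen bond and the side-on hold traded for a carbon-hydrogen bond and a metal-alkyl bond, and it reasoned that an agostic contact recovered part of the electron deficit of the product. It pictured the saddle point as a compact, early arrangement, with Co4-H4 stretched only modestly and C3-H4 still long but already bonding.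

Now the calculation. All three points were computed as singlets. The zero is the starting form, with gas-phase electronic energy. I read a barrier that comes to 4.1 kcal/mol. One initial conformer lies behind the barrier. On the barrier the forecaster named 10.0 kcal/mol, which is 5.9 kcal/mol too high. The end lies 1.8 kcal/mol above the start. For end minus start the guess came to -3.0 kcal/mol, 4.8 kcal/mol too low. I add a return barrier of 2.3 kcal/mol. In one direction, forward or back, the barrier lies near the error of the method. Zero-point energy is missing from the electronic energies, while a hydrogen moves in this step.

I turn to the bonds. C3-H4 forms while Co4-H4 and Co4-C3 turn into an agostic contact. C3-H4 is 1.58 Å at the top of the barrier and 1.22 Å in the final form. On C3-H4 in the transition structure the forecaster said 1.62 Å, which is 0.04 Å too long. Co4-H4 is 1.47 Å in the starting form, 1.49 Å at the top of the barrier and 1.63 Å in the final form. On Co4-H4 at the transition state the forecaster named 1.55 Å, which is 0.06 Å too long. Co4-C3 passes from 2.21 Å in the starting form to 2.13 Å at the top of the barrier and to 2.16 Å in the final form. Co4-C5 is 2.06 Å at the top of the barrier and 1.97 Å in the final form. C3-C5 stands at 1.41 Å at the top of the barrier, against 1.37 Å in the starting form and 1.48 Å in the final form. I check the remaining ligands. At the top of the barrier Co4-P2 reads 2.16 Å; it is 2.19 Å in the starting form and 2.12 Å in the final form. Co4-C6 is 1.76 Å in the starting form, 1.79 Å at the top of the barrier and 1.81 Å in the final form. At the end H4 and C3 are held by Co4 in an agostic contact that is not drawn. Forms with the ligands rearranged were not computed. No other reactive group of the molecule was tested. The calculation did not choose which carbon ends on cobalt; the drawing set it.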